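Let us start with what the forecaster could see, and what not. It had the two drawn molecules, the list of bonds that change, and the question asked. It saw no energy, no length, no bond order. You are in the same position for a moment, so look at the structures with me.

To give the molecules their names, partner A is `[CH2:2]=[C:9](C)[C:5](=[CH2:4])F`, which bears C2, C4, C5 and C9, and partner B is `COC[CH:8]=[O:6]`, which bears O6 and C8. The product is `COC[C@H:8]1[CH2:2][C:9](C)=[C:5](F)[CH2:4][O:6]1`, a six-membered ring with one oxygen in it. Which bonds must appear to close it? C2-C8 forms, and C4-O6 forms. In the drawing C9-C5 rises to a double bond, while C2-C9, C4-C5 and C8-O6 drop to single bonds. C2 is joined to C9, the carbon that carries the methyl group. C4 is joined to C5, the carbon that carries the fluorine.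

How did the forecaster go on from there? The forecaster reasoned that C8 is the electrophilic end of the carbonyl group. It reasoned that the methyl group on C9 pushes electron density toward C2, so that C2-C8 should be the more developed contact at the saddle point. The forecaster thought C4 a poorer partner for O6, since the fluorine on C5 was thought to pull density away inductively. The carbon-oxygen contact was therefore expected to be the longer of the two. For the barrier, the forecaster judged both molecules to be only weakly activated, so it expected a climb that is neither easy nor extreme. With one bond expected to be further along than the other, the forecaster concluded that the transition state should be central.

Now to the optimised saddle point, where the reacting atoms form a ring of six atoms, endo. What is the carbon-carbon distance there? The geometry has C2-C8 measuring 1.95 Å at the transition state. On that distance, the forecast of 2.10 Å for C2-C8 came out 0.15 Å too long, which counts as a hit. And the other contact? The same structure shows C4-O6 measuring 2.12 Å. The forecast of 2.32 Å for C4-O6 came out 0.20 Å too long.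

How far have these bonds come? A word on definitions: charges are IAO charges and bond orders are Wiberg bond orders in the IAO basis, at B3LYP-D3(BJ)/def2-SVP. By that count, C2-C8 stands at 51% of its change in bond order at the transition state, and C4-O6 stands at 32% of its change in bond order. For the pair as a whole, the two forming bonds have made 42% of their change in bond order on average. As for where on the path this saddle point lies, the blind forecast that the transition state would be central holds: the transition state is central.

That leaves the height of the climb. You need the convention here: unless something else is named, an energy here is an electronic energy at ωB97X-D/def2-TZVP on geometries from B3LYP-D3(BJ)/def2-SVP in the gas phase, and a barrier is counted from the separated molecules. The calculation finds a barrier of 24.5 kcal/mol in electronic energy above the separated molecules at ωB97X-D/def2-TZVP//B3LYP-D3(BJ)/def2-SVP in the gas phase. Set against that number, the blind forecast of 24.0 kcal/mol for the barrier in electronic energy above the separated molecules at ωB97X-D/def2-TZVP//B3LYP-D3(BJ)/def2-SVP in the gas phase came out 0.5 kcal/mol too low, which counts as a hit.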